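`[CH2:6]=[S+:1][O-:3].C[C:9]#[C:7]c1ccccn1`

Two bonds have to be made, C6-C9 and O3-C7, and the reaction as drawn shows where they go: `[CH2:6]=[S+:1][O-:3].C[C:9]#[C:7]c1ccccn1>>C[C:9]1=[C:7](c2ccccn2)[O:3][S:1][CH2:6]1`. The step drawn here, read from left to right, is a 1,3-dipolar cycloaddition of a sulfine (a thiocarbonyl oxide) to an alkyne. Nothing is drawn as broken outright. In the sulfine, S1 carries the methylene carbon C6 and the oxygen O3; in the alkyne, C7 bears the pyridine ring and C9 the methyl group. O3 bonds to C7 and C6 bonds to C9, which ties S1, O3, C7, C9 and C6 into a five-membered ring in the product. C6-S1 drops to a single bond. C9-C7, a triple bond in the alkyne, drops to a double bond, and that double bond stands in the new ring. At the saddle point the reacting atoms form a ring of five atoms.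

The saddle point and the minima on both sides were optimised at B3LYP-D3(BJ)/def2-SVP, and every other level discussed here is a single point on those geometries. How high is the barrier to this ring closure at each level, and how far does the number differ from one level to another? Energies are given in electronic energy at B3LYP-D3(BJ)/def2-SVP in the gas phase, unless something else is named, and a barrier is counted from the separated molecules.

Three further levels are available for this case. Two of them share a functional and differ in basis set, and the third has a functional of its own. That third level comes first: set against B3LYP-D3(BJ)/def2-SVP, ωB97M-V/def2-TZVP//B3LYP-D3(BJ)/def2-SVP raises the barrier, counted from the separated molecules, by 10.7 kcal/mol, both in electronic energy in the gas phase. Now the pair. With the first of its two basis sets, set against B3LYP-D3(BJ)/def2-SVP, ωB97X-D/6-311+G(d,p)//B3LYP-D3(BJ)/def2-SVP raises the barrier, counted from the separated molecules, by 7.0 kcal/mol, both in electronic energy in the gas phase. With the second, set against B3LYP-D3(BJ)/def2-SVP, ωB97X-D/def2-TZVP//B3LYP-D3(BJ)/def2-SVP raises the barrier, counted from the separated molecules, by 12.1 kcal/mol, both in electronic energy in the gas phase.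

Those are differences; what of the barriers themselves? Which level to trust for this saddle point remains an open question here. On the geometries optimised at B3LYP-D3(BJ)/def2-SVP, the saddle point's and those of the minima on both sides, the barrier in electronic energy above the separated molecules in the gas phase comes to 12.4 kcal/mol at B3LYP-D3(BJ)/def2-SVP, 23.0 kcal/mol at ωB97M-V/def2-TZVP, 19.4 kcal/mol at ωB97X-D/6-311+G(d,p) and 24.4 kcal/mol at ωB97X-D/def2-TZVP.

And the reaction as a whole, from the separate molecules to the ring? Closing the ring comes with a -65.6 kcal/mol reaction energy in electronic energy between the separate, relaxed molecules of the two sides at B3LYP-D3(BJ)/def2-SVP in the gas phase. The single points yield a -51.7 kcal/mol reaction energy in electronic energy between the separate, relaxed molecules of the two sides at ωB97M-V/def2-TZVP//B3LYP-D3(BJ)/def2-SVP in the gas phase. The remaining two are a -60.3 kcal/mol reaction energy in electronic energy between the separate, relaxed molecules of the two sides at ωB97X-D/6-311+G(d,p)//B3LYP-D3(BJ)/def2-SVP in the gas phase and a -49.5 kcal/mol reaction energy in electronic energy between the separate, relaxed molecules of the two sides at ωB97X-D/def2-TZVP//B3LYP-D3(BJ)/def2-SVP in the gas phase.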